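A: Here is the step: `[RhH2+:5]<-1<-2(<-[OH]C)(<-[P:1](CC[P:2]2(C(C)C)C(C)C)(C(C)C)C(C)C)<-[CH2:4]=[CH:3]1[C@@H]1Cc2nc(nc(c2C1)N(C)c1ccc(cc1)OC)N>>[RhH+:5]<-1(<-[P:1](C(C)C)(C(C)C)CC[P:2]1(C(C)C)C(C)C)([C@H:3]([CH3:4])[C@H]1Cc2c(nc(nc2C1)N)N(C)c1ccc(cc1)OC)<-[OH]C`. Geometries and energies were taken from a neural network potential, OrbMol v2.

B: Let me begin at the far end of the substrate. A methoxy group sits on a phenyl ring, and the opposite ring carbon holds a nitrogen that also bears a methyl group.

A: That nitrogen leads to a six-membered ring with two ring nitrogens and an amino group. This ring is fused to a five-membered ring, and one carbon of the five-membered ring carries C3. Beyond C3 lies C4, and then comes the metal, Rh5.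

B: How do I read the links to Rh5?

A: Arrows in the drawing mark atoms through which ligands lend electrons to the metal, and arrows from neighbouring carbons stand together for one side-on hold. At the start Rh5 carries bis(diisopropylphosphino)ethane and methanol. Rh5 also holds H5 and a second hydrogen, which stays in place.

B: What charge does the complex carry?

A: The system is a singly charged cation, taken without a counterion.

B: And what happens?

A: The step is an insertion of an alkene into one rhodium-hydrogen bond of a cationic dihydride. C4-H5 forms while Rh5-H5 and Rh5-C4 turn into an agostic contact. In the end drawing, C3 sits on Rh5 by a single bond, and C4 is a terminal methyl carbon.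

B: Does the alkene have to turn before H5 can move?

A: The alkene starts lined up with the bond from Rh5 to H5, so no turn is in the barrier.

B: How far along is H5 in the transition state?

A: Rh5-H5 reads 1.62 Å in the transition structure, against 1.58 Å at the start and 1.84 Å at the end. Rh5-C4 runs from 2.28 Å at the start to 2.24 Å at the saddle point and to 2.32 Å at the end. C3-C4 is 1.37 Å at the start, 1.42 Å in the transition structure and 1.49 Å at the end. Rh5-C3 is 2.16 Å in the transition state and 2.08 Å at the end.

B: And the phosphorus atoms?

A: Rh5-P1 passes from 2.40 Å at the start to 2.34 Å in the transition state and to 2.25 Å at the end. Rh5-P2 reads 2.33 Å at the transition state, against 2.28 Å at the start and 2.38 Å at the end.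

B: Where does H5 finish?

A: At the end C4-H5 stands at 1.20 Å. At the end H5 and C4 are held by Rh5 in an agostic contact, which the drawing leaves out. The saddle-point length of C4-H5 is left out, as the method fixes it less well.

B: Where do the energies come from?

A: OrbMol v2 aims to copy ωB97M-V/def2-TZVPD, and a small network trained at this level on similar steps corrected the electronic energies.

B: How wide was the search?

A: Forms with the ligands rearranged were not computed. Numbers mean gas-phase electronic energy, counted from the starting minimum. The step needs a climb of 4.1 kcal/mol to the saddle point. The path started from one starting conformer.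

B: And the balance between the two ends?

A: End minus start is -0.5 kcal/mol, too little to call one the lower. This is one step of the cycle, from a complex taken as formed. The electronic energies include no zero-point energy, and a hydrogen moves in this step.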